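Let us begin with what the forecaster had in front of it: the structures, the bonds that change, the level and the medium, and not one number of the calculation. We write the reaction on the board: `c1cc(ccc1S(N1CCCc2cc(OC)ccc21)(=O)=O)-n1ncc(Cl)[c:2]([Cl:4])c1=O.c1[n-:7]ccc1>>O(c1ccc2N(S(=O)(c3ccc(cc3)-n3ncc([c:2](-[n:7]4cccc4)c3=O)Cl)=O)CCCc2c1)C.[Cl-:4]`. The step is an attack of an anionic nucleophile at an aromatic carbon that bears a halogen. In the substrate, C2 bears Cl4 and stands next to the carbonyl carbon of the ring, and N7 is the anionic nitrogen of the pyrrolide. C2-N7 forms and C2-Cl4 breaks.

The forecaster reasoned that C2 should be a good electrophilic site. It reasoned that attack should push negative charge onto the carbonyl oxygen and toward the ring nitrogens, but it was mistaken about the oxygen: attack at C2 delocalises the charge onto the neighbouring chlorine-bearing carbon and the imine-type ring nitrogen. It expected the neighbouring chlorine and the aryl sulfonyl group to add to the pull on the ring. It thought that chloride should be a good leaving group. The forecaster judged the pyrrolide a fairly weak nucleophile that should be reactive all the same. It expected a cost in the delocalised charge that the pyrrolide must give up and in the pyramidalising of C2. From these points it guessed a value for the barrier.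

It reasoned that any addition intermediate should be shallow. The forecaster pictured one saddle point with C2-N7 partly formed and C2-Cl4 partly broken. It expected C2-Cl4 to be stretched beyond its normal length there, and it expected C2-N7 to be well advanced but long beside the bond in the product. It guessed a value for each.

Now we turn to the calculation. A neural network potential named OrbMol v2 yielded both geometries and energies. Values are gas-phase electronic energy, measured from the complex of the two partners.

How high is the step? The computation gives a barrier of 7.4 kcal/mol. The blind guess of 9.0 kcal/mol for the barrier was 1.6 kcal/mol too high. For the step as a whole we write down a reaction energy of -38.5 kcal/mol, between the path's two minima, with the products together as one complex. The barrier is counted from a single arrangement and conformer of the partners, and a lower one may exist.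

Now the bonds. Wiberg bond orders and charges stem from GFN2-xTB. The transition state carries a bond order of 0.34 for C2-N7 at the transition state and a bond order of 0.98 for C2-Cl4.

What lengths go with these bond orders? We take C2-N7. The product has C2-N7 measuring 1.40 Å at the end of the path. The optimised transition state has C2-N7 of length 2.07 Å in the transition structure. The forecast of 1.92 Å for C2-N7 came out 0.15 Å too short.

On the carbon-chlorine side, the reactant has a C2-Cl4 separation of 1.71 Å at the path's start. The optimised saddle point has C2-Cl4 measuring 1.73 Å in the transition structure. The forecast of 1.95 Å for C2-Cl4 lay 0.22 Å too long. The potential was trained to match ωB97M-V/def2-TZVPD. To agree with DFT on like steps, the energy of the saddle point was lowered by three tenths of a kcal/mol.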